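Which groups sit on the reacting atoms in `[F:1][C:7][F:5].CC(C)(Br)[C:9]#[CH:8]>>CC(C)(Br)[C:9]1=[CH:8][C@:7]1([F:1])[F:5]`?

As drawn, from left to right, this step is an addition of a singlet carbene to an alkyne (a cyclopropene forms).

In the carbene `[F:1][C:7][F:5]`, C7 bears two fluorine atoms, F1 and F5, and no other group. In the alkyne `[CH:8]#[C:9]C(C)(C)Br`, C8 is the terminal carbon and bears one hydrogen. C9 is the inner carbon of the triple bond, and next to it sits a carbon that carries two methyl groups and a bromine atom.

Which bonds change? C7-C8 forms, C7-C9 forms, and C8-C9, triple as drawn in the alkyne, drops to a double bond.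

What is new in the product `CC(C)(Br)[C:9]1=[CH:8][C:7]1([F:1])[F:5]`? A three-membered ring of C7, C8 and C9. C7 is now a ring carbon with both fluorine atoms, C8 a ring carbon with its hydrogen, and C9 a ring carbon with the bromine-bearing carbon.

In this class two molecules meet at the saddle point; level, geometries and harmonic frequencies: B3LYP-D3(BJ)/def2-SVP, gas phase; both barriers count from the separated molecules.

No vibration is ever at rest; what all of them keep at absolute zero is the zero-point energy, and its change enters the barrier.

This step's barrier goes from 6.1 kcal/mol in electronic energy to 6.7 kcal/mol with zero-point energy: by +0.6 kcal/mol.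

94 of this class's steps give a median correction of +0.8 kcal/mol; their middle four fifths span +0.6 kcal/mol to +0.9 kcal/mol; the step told here lies at the lower end of that range.

A margin of 0.2 kcal/mol around the electronic barrier plus 0.8 kcal/mol took in at least four in five of these steps: keep it for a further step.

This step's own sum, 6.9 kcal/mol, misses the computed 6.7 kcal/mol by 0.2 kcal/mol: inside the margin.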